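The drawn reactant `CC(=O)OCc1cc[c:5]([N:1]=[N+:3]=[N-:6])[n:7]c1` is a pyridine that carries an azide group on C5, and C5 stands directly beside the ring nitrogen N7. The drawn product is `CC(=O)OCc1cc[c:5]2[n:1][n:3][n:6][n:7]2c1`. The step drawn here, read from left to right, is an azide-tetrazole ring closure.

A review of this case can begin with the immediate surroundings of the reacting atoms. The azide group is bound to the ring through N1; N3 is its central nitrogen and N6 its terminal nitrogen. As drawn, N3 bears a formal positive charge and N6 a formal negative charge, and the molecule as a whole is neutral. C5 has N1 and N7 as two of its neighbours, and its third neighbour is a ring carbon that bears hydrogen. N7 carries no substituent, and its other ring neighbour is likewise a carbon that bears hydrogen. The second group, the acetoxymethyl group, stands on the ring carbon para to C5. That carbon is bonded to neither C5 nor N7; one hydrogen-bearing ring carbon lies between it and N7. Its methylene carbon links the ring to the oxygen of the ester group.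

The account of the bonds is short. N7-N6 forms, and it is the one new bond of the drawing: it joins the ring nitrogen to the terminal nitrogen of the azide group. C5-N1 gains double-bond character in the drawn product. No bond is marked as broken, and no atom enters or leaves. N7, bonded to two atoms in the reactant, is bonded to three in the product: C5, N6 and its ring carbon neighbour. The formal charges drawn on N3 and N6 are absent from the product.

The product is a fused bicyclic system in which a five-membered ring and a six-membered ring share one carbon-nitrogen bond. The five-membered ring holds four nitrogens and one carbon. The acetoxymethyl group keeps the same connectivity on both sides of the arrow, and reactant and product are isomers.

A bond's progress is the share made of its change in Wiberg bond order from end to end of the path; the energies, electronic, in the gas phase, at B3LYP-D3(BJ)/def2-SVP, count from the minimum at the reactant end of the path. This step's barrier is 20.6 kcal/mol and its reaction energy +1.6 kcal/mol. The saddle point in numbers: N7-N6 1.98 Å (bond order 0.45). 37%: so far the forming bond has come at the saddle point; over 382 steps of the class, computed alike, the median is 36%, and the middle eight tenths run from 23% to 39%: this step lies inside that span. Cut in two at their median reaction energy, +0.9 kcal/mol, these steps part so: the half with the lower reaction energies has its saddle points at a median of 25%, the other half at 38%: in this class the bonds have come less far at the saddle points of the steps with the lower reaction energies; this step is of the half with the higher reaction energies. The 87 classes computed alike, cut in three by their median reaction energies: in the most downhill third (-107.9 kcal/mol to -31.5 kcal/mol) the classes' saddle points lie at a median of 27%, in the middle third at 39%, in the third at the uphill end (-9.5 kcal/mol to +39.7 kcal/mol) at 51%; this step's class, at +0.9 kcal/mol, is of the last third; for related steps textbooks know this direction, the more downhill the earlier the saddle point, as the Hammond postulate. Eight of ten or more of the steps of this step's class keep within 13 points of its median; allow for as much on a next step of the class; less far the lower that next step's reaction energy. This step's reaction energy is better taken from ωB97M-V/def2-TZVP, which on the same geometries gives -4.1 kcal/mol. In electronic energy the step is therefore downhill, not uphill. At ωB97M-V/def2-TZVP the median reaction energy for this step's class would be about -5 kcal/mol in place of +0.9 kcal/mol, so over half of the steps counted for it are downhill, not uphill.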